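Let us start with what the forecaster could see: the two structures, the bonds marked as changing, and the level and medium that were asked about. It could see no energy, no length and no charge from any calculation. We put the same drawing on the board, and all of us work from it: `C1CC1[NH2+:3][BH3-:8].C[C@@H](OC(F)(F)F)[CH:6]=[O:1]>>C1CC1[NH:3][BH2:8].C[C@@H](OC(F)(F)F)[CH2:6][OH:1]`. The step drawn here, read from left to right, is a transfer of two hydrogens from an amine borane to a carbonyl group. Partner A is `[BH3-:8][NH2+:3]C1CC1`, which bears H8, N3, H3 and B8, and partner B is `C[C@H]([CH:6]=[O:1])OC(F)(F)F`, which bears O1 and C6.

Now we read the drawing slowly. In partner A, N3 carries H3, a second hydrogen and the cyclopropyl ring, and it is joined to B8, which carries H8 and two further hydrogens. Partner A is drawn with a positive charge on N3 and a negative charge on B8. In partner B, C6 is the aldehyde carbon, doubly bonded to O1, and the carbon next to it bears a methyl group and a trifluoromethoxy group. Follow the labels across the arrow: H8 moves from B8 to C6, and H3 moves from N3 to O1. Two bonds form, H8-C6 and H3-O1, and two bonds break, B8-H8 and H3-N3. On the right, N3 is still joined to B8, both formal charges are gone, and C6 and O1 now belong to an alcohol.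

The forecaster argued that the fluorines on partner B should pull density away from the aldehyde and make C6 a better hydride acceptor. It reasoned that the cyclopropyl group on N3 should make H3 easier to release to O1. The forecaster concluded that a lower barrier should result than for a plain amine borane and an unactivated aldehyde, and it guessed one figure for the height above the complex of the two partners. The forecaster expected H8-C6 to be still stretched at the saddle point. It expected H3-O1 to be less advanced and to sit at a greater length, with N3 still holding H3 fairly tightly. The forecaster reasoned that both transfers should stand partway along the path, and it expected a transition state in the middle of the path.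

Now we turn to the calculation. What follows is electronic energy at ωB97M-V/def2-TZVP on geometries from B3LYP-D3(BJ)/def2-SVP in the gas phase, with each barrier counted from the complex of the two partners, wherever nothing else is named. The saddle point carries a single imaginary frequency of 555i cm-1, and the path runs in one stage. We list the climb method by method, with the method of our convention at the bottom. The barrier in electronic energy above the complex of the two partners in the gas phase, always with the saddle point and the minima on both sides as optimised at B3LYP-D3(BJ)/def2-SVP, comes to 6.0 kcal/mol at B3LYP-D3(BJ)/def2-SVP, 8.2 kcal/mol at B3LYP-D3(BJ)/6-31G(d), 4.6 kcal/mol at PBE0-D3(BJ)/def2-TZVP, 7.3 kcal/mol at ωB97X-D/def2-SVP and 10.3 kcal/mol at ωB97M-V/def2-TZVP. The blind forecast of 19.0 kcal/mol for the barrier in electronic energy above the complex of the two partners at ωB97M-V/def2-TZVP//B3LYP-D3(BJ)/def2-SVP in the gas phase was 8.7 kcal/mol too high. Across the whole step we note a reaction energy that comes to -21.0 kcal/mol between the minima at the two ends of the path, in electronic energy at ωB97M-V/def2-TZVP//B3LYP-D3(BJ)/def2-SVP in the gas phase.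

What does it cost to bring the two molecules into the shape of the saddle point? The bill opens with 16.6 kcal/mol of electronic energy to distort partner A into its transition-state shape at B3LYP-D3(BJ)/def2-SVP in the gas phase. Next on the bill comes 13.5 kcal/mol of electronic energy to distort partner B into its transition-state shape at B3LYP-D3(BJ)/def2-SVP in the gas phase. Opposite these two entries we write an electronic interaction energy of -35.5 kcal/mol between the two distorted partners at the transition state at B3LYP-D3(BJ)/def2-SVP in the gas phase.

Now the geometry of the saddle point, beginning with the hydrogen on its way to the carbon. The optimised structure has an H8-C6 distance of 1.39 Å at the transition state. The forecast of 1.45 Å for H8-C6 was 0.06 Å too long, which counts as a hit. On the oxygen side we find an H3-O1 distance of 1.44 Å. The forecast of 1.50 Å for H3-O1 was 0.06 Å too long, which counts as a hit. The two bonds that break remain. We start from an H3-N3 distance of 1.03 Å at the reactant end of the path and a B8-H8 distance of 1.23 Å. The saddle point has an H3-N3 distance of 1.11 Å at the transition state and a B8-H8 distance of 1.36 Å.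

Lengths are one way of asking how much of each change has happened, and we add a second measure. By bond order is meant the Wiberg bond order in the IAO basis, by charge the IAO charge, at B3LYP-D3(BJ)/def2-SVP. The bonds that form show an H8-C6 bond order of 0.41 at the transition state and an H3-O1 bond order of 0.24. The bonds that break show an H3-N3 bond order of 0.65 and a B8-H8 bond order of 0.52. Between the heavy atoms we find a C6-O1 bond order of 1.40 and a B8-N3 bond order of 0.88. Partner A has given up 0.30 e of charge at the transition state, and partner B has taken up 0.30 e of charge at the transition state.

Next we set each bond order against its whole change along the path. H8-C6 stands at 44% of its change in bond order at the transition state, and B8-H8 stands at 46% of its change in bond order. H3-O1 stands at 25% of its change in bond order, and H3-N3 stands at 24% of its change in bond order. Along the path H3-O1 and H3-N3 change together. On average the four forming and breaking bonds stand at 35% of their change in bond order at the transition state. The blind forecast that the transition state would be central does not hold: this is an early transition state.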